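Notes to self, for when I come back to this one. The ring to keep in view in `c1ccc([N-:1][N+:2]#[CH:7])cc1.COC[C:5]#[N:6]>>COC[c:5]1[n:1](-c2ccccc2)[n:2][cH:7][n:6]1` is that of the reacting atoms: at the saddle point N1, N2, C7, N6 and C5 form a ring of five atoms. Go round it atom by atom. `[CH:7]#[N+:2][N-:1]c1ccccc1` brings three of them in a chain: N1, which carries the phenyl group and the formal negative charge; N2, which carries the formal positive charge; and C7, which carries one hydrogen and is triple-bonded to N2. `COC[C:5]#[N:6]` brings the other two: C5, which carries the methoxymethyl group, and N6, triple-bonded to C5. Two bonds form, C7-N6 and N1-C5. Nothing leaves: every atom of both reactants stands in the product. C7-N2 and N6-C5 are triple bonds in the reactants and ring bonds in the product, where the phenyl group stays on N1 and the methoxymethyl group stays on C5. The ring of the drawn product, `COCc1ncnn1-c1ccccc1`, holds three nitrogens and two carbons. The step drawn here, read from left to right, is a 1,3-dipolar cycloaddition of a nitrile imine to a nitrile.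

The geometries come from B3LYP-D3(BJ)/def2-SVP: the saddle point and the minima on both sides were optimised there, and every other level here is a single point on those geometries. Open questions for this saddle point: how high does it stand at each level? How far apart are the numbers from one level to another? And what does the reaction energy come to at each? Convention for these notes: barriers are counted from the separated molecules; unless something else is named they are given in electronic energy, in the gas phase, at B3LYP-D3(BJ)/def2-SVP.

I note the shifts ahead of the barriers themselves, one single-point level at a time. Start with the opening entry on my list: going from B3LYP-D3(BJ)/def2-SVP to M06-2X/def2-TZVP//B3LYP-D3(BJ)/def2-SVP, in electronic energy in the gas phase, raises the barrier, counted from the separated molecules, by 5.1 kcal/mol. Now the second entry: going from B3LYP-D3(BJ)/def2-SVP to PBE0-D3(BJ)/def2-TZVP//B3LYP-D3(BJ)/def2-SVP, in electronic energy in the gas phase, raises the barrier, counted from the separated molecules, by 1.5 kcal/mol. And the third: going from B3LYP-D3(BJ)/def2-SVP to ωB97X-D/def2-TZVP//B3LYP-D3(BJ)/def2-SVP, in electronic energy in the gas phase, raises the barrier, counted from the separated molecules, by 5.0 kcal/mol.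

Now the barriers themselves, in the same order, with the geometry's own level as the starting entry. That entry is a barrier of 3.1 kcal/mol in electronic energy above the separated molecules at B3LYP-D3(BJ)/def2-SVP in the gas phase. The opening single-point entry is a barrier of 8.2 kcal/mol in electronic energy above the separated molecules at M06-2X/def2-TZVP//B3LYP-D3(BJ)/def2-SVP in the gas phase. Next on the list stands a barrier of 4.6 kcal/mol in electronic energy above the separated molecules at PBE0-D3(BJ)/def2-TZVP//B3LYP-D3(BJ)/def2-SVP in the gas phase. The list closes with a barrier of 8.1 kcal/mol in electronic energy above the separated molecules at ωB97X-D/def2-TZVP//B3LYP-D3(BJ)/def2-SVP in the gas phase.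

Last question: the two sides of the reaction, compared as relaxed molecules, with the saddle point out of the picture. The geometry's own level has a reaction energy in electronic energy between the separate, relaxed molecules of the two sides at B3LYP-D3(BJ)/def2-SVP in the gas phase that comes to -83.0 kcal/mol. The single points start with a reaction energy in electronic energy between the separate, relaxed molecules of the two sides at M06-2X/def2-TZVP//B3LYP-D3(BJ)/def2-SVP in the gas phase that comes to -81.4 kcal/mol. Then comes a reaction energy in electronic energy between the separate, relaxed molecules of the two sides at PBE0-D3(BJ)/def2-TZVP//B3LYP-D3(BJ)/def2-SVP in the gas phase that comes to -86.4 kcal/mol. The closing entry is a reaction energy in electronic energy between the separate, relaxed molecules of the two sides at ωB97X-D/def2-TZVP//B3LYP-D3(BJ)/def2-SVP in the gas phase that comes to -83.7 kcal/mol.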